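Which bonds are gone on the product side of the step below, which bonds are new, and between which atoms do they lie?

Read off the drawing, the reacting atoms carry a methylene group, a lactone carbonyl group and an alkylidene group with a pyridine ring at its outer carbon: `O=[C:9]1[CH2:2]/[C:5](=C\c2ccccn2)[O:7]1>>O=[C:9]=[O:7].C(c1ccccn1)=[C:5]=[CH2:2]`.

The step drawn here, read from left to right, is a loss of carbon dioxide from a 4-alkylidene beta-lactone to an allene.

On the left stands one molecule, `O=[C:9]1[CH2:2]/[C:5](=C\c2ccccn2)[O:7]1`, a cyclic ester whose ring has four members. That ring runs through the methylene carbon C2, the alkylidene carbon C5, the ring oxygen O7 and the carbonyl carbon C9. C2 holds two hydrogens. C9 bears an unlabelled carbonyl oxygen outside the ring. C5 bears a double bond to a carbon outside the ring, and that carbon carries the pyridine ring through the position next to its nitrogen.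

On the right stand two molecules. One is carbon dioxide, `O=[C:9]=[O:7]`, built from C9, O7 and the carbonyl oxygen. The other is the allene `[CH2:2]=[C:5]=Cc1ccccn1`, with C5 in the middle of its two double bonds, C2 as its methylene end and the pyridine-bearing carbon as its other end.

Two ring bonds break, C2-C9 and O7-C5, and they lie opposite each other in the ring. No pair of atoms becomes bonded that was unbonded on the left. What is new on the right are two double bonds: C2-C5 rises to a double bond, and C9-O7 rises to a double bond.

The two reaction energies told here are taken between the separate, relaxed molecules of the two sides, as the product side's energy less the reactant side's; the geometries, the harmonic frequencies and the energies all come from one level, B3LYP-D3(BJ)/def2-SVP in the gas phase; in this class one molecule becomes two.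

A correction of -3.3 kcal/mol leads from this step's reaction energy of 3.6 kcal/mol in electronic energy to 0.3 kcal/mol with zero-point energy.

Zero-point energy is what vibrations hold even at absolute zero; where one molecule splits, some of its vibrations turn into translation and rotation of the two parts, which takes from the product side's zero-point energy.

Across all classes, over 8,144 computed steps in which one molecule becomes two (none larger than 24 non-hydrogen atoms), the corrections have their median at -3.8 kcal/mol; -5.0 kcal/mol to -2.4 kcal/mol holds four in five; a step of an unknown class can go by this: take 3.8 kcal/mol off its electronic reaction energy, give or take 1.4 kcal/mol.

Counting this class alone, 60 steps give a median correction of -3.1 kcal/mol, four in five between -3.3 kcal/mol and -2.9 kcal/mol; this step lies at the lower end of that range.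

The finer rule puts the reaction energy with zero-point energy of a further step of the class at its electronic reaction energy less 3.1 kcal/mol, margin 0.2 kcal/mol, that range's farthest reach from its median; what the margin covers is the correction's spread, not the error of a reaction energy.

The coarser rule, worked on this step, gives -0.2 kcal/mol where the calculation has 0.3 kcal/mol: 0.5 kcal/mol apart, inside the coarser rule's margin of 1.4 kcal/mol.

The class's rule, worked likewise: 3.6 kcal/mol less 3.1 kcal/mol gives 0.5 kcal/mol, 0.2 kcal/mol from the computed 0.3 kcal/mol, inside the class's margin of 0.2 kcal/mol; of the two the class's rule lands nearer.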